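`CC(C)/[CH:8]=[S+:1]/[O-:6].CN(C)C(=O)[CH:4]=[CH2:2]`

An isopropyl group and one hydrogen sit on C8 of the sulfine `CC(C)/[CH:8]=[S+:1]/[O-:6]`. C8 carries a double bond to S1, which bears the formal positive charge, and S1 is joined by a single bond to O6, which bears the formal negative charge. In the alkene `CN(C)C(=O)[CH:4]=[CH2:2]`, C4 carries one hydrogen and the carbonyl carbon of a dimethylamide group, whose nitrogen bears two methyl groups, while C2 is an unsubstituted methylene end joined to C4 by a double bond. The full step is drawn as `CC(C)/[CH:8]=[S+:1]/[O-:6].CN(C)C(=O)[CH:4]=[CH2:2]>>CC(C)[C@@H:8]1[S:1][O:6][CH2:2][C@@H:4]1C(=O)N(C)C`. As drawn, from left to right, this step is a 1,3-dipolar cycloaddition of a sulfine (a thiocarbonyl oxide) to an alkene.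

The chain C8, S1, O6 has two ends, C8 and O6, and the alkene offers two ends, C4 and C2. The step pairs carbon with carbon at the substituted positions: C8-C4 forms. The oxygen end meets the methylene end: O6-C2 forms. These are the two new bonds, and no bond breaks as drawn. C8-S1 drops to a single bond, and C4-C2 drops to a single bond. S1-O6 stands as a single bond on each side of the drawing. No bond within the isopropyl group or the dimethylamide group changes. At the saddle point the reacting atoms form a ring of five atoms, and the transition state is endo, with the amide carbonyl group s-cis to the reacting C4-C2 double bond.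

The new ring of `CC(C)[C@@H:8]1[S:1][O:6][CH2:2][C@@H:4]1C(=O)N(C)C` has five members and runs C8, S1, O6, C2, C4 and back to C8. Its sulfur and oxygen carry no formal charge, C8 bears the isopropyl group, C4 bears the dimethylamide group, and each of these two carbons is drawn as a stereocentre with one hydrogen.

The geometries come from B3LYP-D3(BJ)/def2-SVP; the barriers, electronic energies in the gas phase, count from the separated molecules. The barrier of this step: 2.6 kcal/mol at B3LYP-D3(BJ)/def2-SVP; 14.6 kcal/mol at ωB97M-V/def2-TZVP; the move, +12.0 kcal/mol. Of its class 423 steps are computed alike: for them that move has a median of +11.7 kcal/mol, and eight of ten lie between +10.7 kcal/mol and +12.6 kcal/mol: this step lies inside that span. What to allow for on a next step of this class computed alike: 1.0 kcal/mol around the barrier at B3LYP-D3(BJ)/def2-SVP with the class's median added, as in eight of ten or more of these steps. For this step too the sum came within the allowance: 14.3 kcal/mol, 0.3 kcal/mol from its barrier at ωB97M-V/def2-TZVP.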